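`C[C:2](=[S:3])[O:5][c:6]1ccc(-c2ncco2)cc1`

Notes to self. Bonds to account for, C6-S3 to make and C6-O5 to break, in this drawing: `C[C:2](=[S:3])[O:5][c:6]1ccc(-c2ncco2)cc1>>C[C:2]([S:3][c:6]1ccc(-c2ncco2)cc1)=[O:5]`. As drawn, from left to right, this step is a 1,3 shift of an aryl group from oxygen to sulfur in O-aryl thiono compounds.

Left side: a thiono ester. C2 is its thiocarbonyl carbon and has three partners: a methyl group, S3 through a double bond, and O5 through a single bond. O5 has two neighbours, C2 and the aryl carbon C6. Right side: a thioester, an isomer of the left-hand molecule. Here C2 is a carbonyl carbon, with O5 as its double-bonded oxygen, S3 as its single-bonded partner, and the methyl group as its third substituent. S3 links C2 to C6. At C2 itself, C2-S3 drops to a single bond and O5-C2 rises to a double bond. Neither molecule carries a formal charge.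

Now the aryl group. C6 belongs to a benzene ring, and its two ring neighbours each bear a hydrogen, which leaves C6 with no ortho substituent on either side. The ring has one further substituent, on the carbon opposite C6: an oxazole ring. The oxazole is a five-membered ring holding one nitrogen and one oxygen. It is attached through the carbon lying between those two heteroatoms, and its two remaining ring carbons each bear a hydrogen.

The two levels differ in how the energy is computed, not in the structures: the geometries are those of B3LYP-D3(BJ)/def2-SVP; by reaction energy is meant the difference between the reactant and the product, each at its lowest located minimum; electronic energies in the gas phase are used throughout. At B3LYP-D3(BJ)/def2-SVP this step's reaction energy is -11.0 kcal/mol; at B3LYP-D3(BJ)/def2-TZVP it is -13.4 kcal/mol; that is a shift of -2.4 kcal/mol. Among the 253 steps counted for this class, the median shift is -2.4 kcal/mol, with eight of ten between -2.9 kcal/mol and -2.2 kcal/mol; not among those counted, this step lies inside that span. Given a further step of the class, the class's rule gives that step's reaction energy at B3LYP-D3(BJ)/def2-TZVP as the one at B3LYP-D3(BJ)/def2-SVP less 2.4 kcal/mol, usually to within 0.5 kcal/mol (how far that span reaches from its median); the margin is on the shift between the two levels alone, not on how accurate either level is. On this step -11.0 kcal/mol less 2.4 kcal/mol gives -13.4 kcal/mol, which is the value computed at B3LYP-D3(BJ)/def2-TZVP to the tenth; if the 2.4 kcal/mol is left out, the gap comes to 2.4 kcal/mol.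

How often such an estimate holds was counted on some computed cases of the class; for further cases it may hold less often.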